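Start with what the drawing shows: `Cl[C:5]1=[CH:9][CH2:12][CH2:8][CH:13]=[CH:7]1.Cl[C:3]#[CH:2]>>Cl[c:5]1[cH:9][cH:12][cH:8][cH:13][cH:7]1.Cl[CH:3]=[CH2:2]`. In the ring of `Cl[C:5]1=[CH:9][CH2:12][CH2:8][CH:13]=[CH:7]1` the chlorine stands on C5, which is bonded to C9 and C7. The hydrogens H12 and H8 stand on C12 and C8, neighbouring ring carbons. C5 is bonded to neither of these two carbons, and C9 lies between C5 and C12. In `[CH:2]#[C:3]Cl` a chlorine sits on C3 and a hydrogen on C2, the two ends of the triple bond. Which bonds must change? H12-C12 breaks and C8-H8 breaks, while H12-C2 forms and H8-C3 forms. H8 therefore arrives at the carbon that bears the chlorine, and H12 at the other end.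

As drawn, from left to right, this step is a transfer of two hydrogens from a cyclohexadiene to an alkyne, drawn as one step.

How high is its barrier? From what point is that height counted? And does the number stay where it is when the method or the surroundings change? A number means nothing until its terms are fixed. What follows is electronic energy at ωB97M-V/def2-TZVP on geometries from B3LYP-D3(BJ)/def2-SVP in the gas phase, with each barrier counted from the separated molecules, wherever nothing else is named. On those terms the step has a 32.8 kcal/mol barrier above the separated molecules, in electronic energy at ωB97M-V/def2-TZVP//B3LYP-D3(BJ)/def2-SVP in the gas phase.

A barrier is a difference, and a difference needs a lower end. That end can be chosen in a second way. The same saddle point has a 35.7 kcal/mol barrier above the complex of the two partners, in electronic energy at ωB97M-V/def2-TZVP//B3LYP-D3(BJ)/def2-SVP in the gas phase. How far apart do the two zeros lie? Counted from the complex of the two partners the barrier in electronic energy at B3LYP-D3(BJ)/def2-SVP in the gas phase is 4.4 kcal/mol higher than counted from the separated molecules. One caution: in a basis of this size each partner borrows the other's basis functions once the two are close, which lowers the complex and the transition state by a few kcal/mol against the separated molecules (basis-set superposition).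

Now the method itself. What does the barrier owe to the choice of method, with the structures left alone? With the saddle point and the minima on both sides kept as optimised at B3LYP-D3(BJ)/def2-SVP, the barrier in electronic energy above the separated molecules in the gas phase comes to 21.9 kcal/mol at B3LYP-D3(BJ)/def2-SVP, 29.8 kcal/mol at ωB97X-D/6-311+G(d,p), 27.6 kcal/mol at ωB97X-D/def2-SVP and 32.8 kcal/mol at ωB97M-V/def2-TZVP. Each shift can also be taken on its own. Set against B3LYP-D3(BJ)/def2-SVP, ωB97X-D/6-311+G(d,p)//B3LYP-D3(BJ)/def2-SVP raises the barrier, counted from the separated molecules, by 7.9 kcal/mol; both barriers are in electronic energy in the gas phase. The second comparison uses the smaller basis. Set against B3LYP-D3(BJ)/def2-SVP, ωB97X-D/def2-SVP//B3LYP-D3(BJ)/def2-SVP raises the barrier, counted from the separated molecules, by 5.7 kcal/mol; both barriers are in electronic energy in the gas phase.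

The surroundings remain to be tested. What happens to the barrier once a continuum surrounds the molecules? At B3LYP-D3(BJ)/def2-SVP, in electronic energy, a conductor-like polarizable continuum model of acetonitrile in place of the gas phase moves the barrier, counted from the separated molecules, by 0.5 kcal/mol: the two values count as about the same; at B3LYP-D3(BJ)/def2-SVP, in electronic energy, the SMD (solvation model based on density) continuum model of acetonitrile in place of the gas phase moves the barrier, counted from the separated molecules, by 0.2 kcal/mol: the two values count as about the same. A second solvent gets the same question. At B3LYP-D3(BJ)/def2-SVP, in electronic energy, a conductor-like polarizable continuum model of toluene in place of the gas phase moves the barrier, counted from the separated molecules, by 0.3 kcal/mol: the two values count as about the same; at B3LYP-D3(BJ)/def2-SVP, in electronic energy, the SMD (solvation model based on density) continuum model of toluene in place of the gas phase moves the barrier, counted from the separated molecules, by 0.2 kcal/mol: the two values count as about the same.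

Where does the step lead? The step has a -62.0 kcal/mol reaction energy between the minima at the two ends of the path, in electronic energy at B3LYP-D3(BJ)/def2-SVP in the gas phase. The same step has a -58.0 kcal/mol reaction energy between the minima at the two ends of the path, in electronic energy at ωB97M-V/def2-TZVP//B3LYP-D3(BJ)/def2-SVP in the gas phase.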